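Which groups sit on the reacting atoms? Each of the two reactants in `O=[C:9]=[CH:8]C(F)(F)F.O=[C:5]=[CH:3]C(F)(F)F>>O=[C:9]1[C@@H:8](C(F)(F)F)[C:5](=O)[C@@H:3]1C(F)(F)F` carries one trifluoromethyl group, and that group stands on a carbon that also bears one hydrogen. In one molecule this carbon is C8, in the other it is C3. C8 is doubly bonded to C9, and C9 is doubly bonded to an oxygen. C3 and C5 repeat that arrangement. The two reactants are one and the same compound, `O=C=CC(F)(F)F`.

What does the product hold? The product `O=[C:5]1[C@H:8](C(F)(F)F)[C:9](=O)[C@H:3]1C(F)(F)F` holds a four-membered ring made of carbon alone. Going round that ring, one meets C9, C8, C5 and C3, and C3 is bonded back to C9. C9 and C5 each bear a carbonyl oxygen, and they are not bonded to each other. C8 and C3 each still bear a hydrogen and a trifluoromethyl group, and they are not bonded to each other either.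

Does any atom leave or move to a new place? The product contains every atom of both reactants, and each hydrogen stays on its carbon.

Which bonds must change? C8-C5 forms and C9-C3 forms. Each new bond joins the hydrogen-bearing carbon of one molecule to the carbonyl carbon of the other. C8-C9 drops to a single bond, and C3-C5 drops to a single bond. Each carbon-oxygen bond is drawn double on both sides of the reaction. All four changes belong to the same step.

How high is the barrier of this step?

No structure was relaxed in a solvent: each number there rests on single points at the gas-phase geometries and is set against the gas phase; energies are electronic, at B3LYP-D3(BJ)/def2-SVP, the barrier counted from the complex of the two partners; 0.5 kcal/mol or less counts as about the same. The calculation finds a barrier of 25.2 kcal/mol in the gas phase for this step.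

The conductor-like model lowers the barrier by 6.8 kcal/mol in acetonitrile and lowers it by 3.6 kcal/mol in toluene. SMD lowers the barrier by 6.9 kcal/mol in acetonitrile and lowers it by 2.9 kcal/mol in toluene. The two continuum models part most for toluene: SMD gives a barrier 0.7 kcal/mol higher than the conductor-like model.

The charges are IAO charges. The labelled atoms are C9, C8, C5 and C3: C8-C5 and C9-C3 form at them, and C8-C9 and C3-C5 each drop to a single bond. At the transition state the labelled atoms bear 0.22 e less charge, signs aside, than at the reactant end of the path. Take 100 steps computed alike whose labelled atoms bear over 0.10 e less charge, signs aside, at the transition state: acetonitrile in the conductor-like model lowers the barrier in 31 of them, leaves it about the same in 36 and raises it in 33; this step is among the 31 with the lower barrier; in SMD acetonitrile lowers this step's barrier.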